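What stays the same in both reactions is the partner `C=NC` and the whole reacting framework, drawn here for the difluoromethyl member: `FC(F)[C:5]#[N+:1][S-:8].C[N:7]=[CH2:3]>>C[N:7]1[C:5](C(F)F)=[N:1][S:8][CH2:3]1`. Each product is a five-membered ring holding two nitrogens, one sulfur and two carbons. In each reaction two bonds form, C5-N7 and S8-C3, while C5-N1 drops from a triple to a double bond and N7-C3 drops to a single bond. The carbon, nitrogen and sulfur chain C5, N1, S8 is also common to both, and it takes up the partner at its two ends.

One thing differs, and that is the group on C5. The hydrogen member starts from `[CH:5]#[N+:1][S-:8]`, the difluoromethyl member from `FC(F)[C:5]#[N+:1][S-:8]`. C5 takes on a new bond in the step, and the change therefore sits directly on a reacting atom, whereas S8 lies two bonds away from it along the chain.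

Three questions are open for this pair. What does the group do to the barrier? Does its mark appear at the new bond on C5, at the remote new bond on S8, or at both? And where does each step end?

For the energies, what follows is electronic energy at ωB97M-V/def2-TZVP on geometries from B3LYP-D3(BJ)/def2-SVP in the gas phase, with each barrier counted from the separated molecules, wherever nothing else is named. The barrier comes before anything else in this discussion. From the hydrogen member to the difluoromethyl member the barrier in electronic energy above the separated molecules at ωB97M-V/def2-TZVP//B3LYP-D3(BJ)/def2-SVP in the gas phase goes down by 3.9 kcal/mol, from 4.0 kcal/mol to 0.1 kcal/mol.

The two saddle points are the next thing to examine, and for these charges are IAO charges and bond orders are Wiberg bond orders in the IAO basis, at B3LYP-D3(BJ)/def2-SVP. Placed on the path, the transition state is early in both members. Take C5-N7 to begin with, the new bond at the atom that carries the group. The optimised structures have C5-N7 at 2.07 Å and S8-C3 at 2.89 Å at the transition state of the hydrogen member, against C5-N7 at 2.05 Å and S8-C3 at 2.94 Å at the transition state of the difluoromethyl member. Several quantities can be treated at once here: the two members are about the same in the C5-N7 distance, the charge on N7 and the charge on C3, all at the transition state.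

The remote bond comes next. At S8-C3, S8-C3 at the transition state of the difluoromethyl member, 2.94 Å, is longer than that bond at the transition state of the hydrogen member, 2.89 Å.

Then there is the atom on which the change was made. At C5, the charge on C5 at the transition state of the hydrogen member, -0.01 e, is more negative than that at the transition state of the difluoromethyl member, 0.10 e. The sulfur end of the chain shows a charge of -0.09 e on S8 at the transition state of the hydrogen member and a charge of -0.07 e on S8 at the transition state of the difluoromethyl member.

The third question concerns the far side of the saddle point, the ring itself. For the two products, the reaction energy in electronic energy between the separate, relaxed molecules of the two sides at ωB97M-V/def2-TZVP//B3LYP-D3(BJ)/def2-SVP in the gas phase for the difluoromethyl member, -58.0 kcal/mol, is lower than that for the hydrogen member, -51.5 kcal/mol.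

For the level that supplied the geometries, the barrier in electronic energy above the separated molecules at B3LYP-D3(BJ)/def2-SVP in the gas phase for the hydrogen member, 0.2 kcal/mol, is higher than that for the difluoromethyl member, -4.0 kcal/mol.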